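`CC(C)C/[C:7](=[CH:8]/[O:1][C:2](C)=O)[C:5](C)=[O:3]>>CC(C)C/[C:7]([CH:8]=[O:1])=[C:5](\C)[O:3][C:2](C)=O`

`C[C:2](=O)[O:1]/[CH:8]=[C:7](/C(=O)C(F)(F)F)[C:5](C)=[O:3]>>C[C:2](=O)[O:3]/[C:5](C)=[C:7](/C(=O)C(F)(F)F)[CH:8]=[O:1]`

The two reactions drawn here belong to one class: read from left to right, each is a 1,5-shift of an acyl group between the two oxygens of an enol ester of a 1,3-dicarbonyl compound.

One group separates the two drawings: on C7, the isobutyl member carries an isobutyl group and the trifluoroacetyl member a trifluoroacetyl group. The rest of the two reactants is drawn alike. Each has a three-carbon chain, C8, C7 and C5, with an oxygen at both ends. C8 is an alkene carbon with one hydrogen, double-bonded to C7 and tied through O1 to an acetyl group, whose carbonyl carbon is C2. C5 is a ketone carbon bearing a methyl group, with O3 as its carbonyl oxygen. In both reactions O3-C2 forms and O1-C2 breaks, and the acetyl group passes from one oxygen to the other. In the same step, C5-C7 rises to a double bond, C8-O1 rises to a double bond, C7-C8 drops to a single bond and O3-C5 drops to a single bond. The changed group stands on the middle atom of the chain O1-C8-C7-C5-O3. C7 keeps its three neighbours, and the bonds that form and break lie on the two oxygens, each two bonds from C7. In the trifluoroacetyl member, the group's own carbonyl stays as drawn. Each product is an aldehyde at C8, with O1 as its oxygen, and an enol ester at C5, with the acetyl group on O3 and the methyl group still on C5.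

Which barrier is the lower is said only for gaps over 1.0 kcal/mol; both levels use one set of geometries, optimised at B3LYP-D3(BJ)/def2-SVP; the zero of both barriers is the reactant at its lowest located minimum; all barriers here are electronic energies in the gas phase.

At B3LYP-D3(BJ)/def2-SVP the barrier is 16.6 kcal/mol for the isobutyl member and 7.9 kcal/mol for the trifluoroacetyl member; the gap is 8.7 kcal/mol, and the lower barrier is the trifluoroacetyl member's.

The isobutyl member's barrier stands at 18.6 kcal/mol and the trifluoroacetyl member's at 11.1 kcal/mol at ωB97M-V/def2-TZVP; between the two lies a gap of 7.5 kcal/mol, the trifluoroacetyl member being the lower.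

Set against B3LYP-D3(BJ)/def2-SVP, ωB97M-V/def2-TZVP moves the isobutyl member's barrier by +2.0 kcal/mol and the trifluoroacetyl member's by +3.2 kcal/mol; the gap between the two, counted as the trifluoroacetyl member's barrier less the isobutyl member's, changes from -8.7 kcal/mol to -7.5 kcal/mol, by 1.2 kcal/mol.

With 311 pairs of 235 reactions of this class counted, the sizes of the moves have these medians: 1.9 kcal/mol for a barrier, 0.4 kcal/mol for a gap; for eight of ten gaps the move is 0.8 kcal/mol or less; where the gap is called at B3LYP-D3(BJ)/def2-SVP, in 175 pairs, the order holds at ωB97M-V/def2-TZVP in 146, turns in none and is too close to call in 29; the count takes in this pair too.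

If a further pair of this class is in question, take the gap at B3LYP-D3(BJ)/def2-SVP as the estimate of the gap at ωB97M-V/def2-TZVP, usually to within 0.8 kcal/mol; a single barrier is another matter: its median move, 1.9 kcal/mol, is at least twice the gap's, 0.4 kcal/mol; the 0.8 kcal/mol comes from the spread of the gaps' moves and says nothing of the error of either level.

This pair's own move of the gap, 1.2 kcal/mol, lies beyond the 0.8 kcal/mol that covers eight cases of ten; the pair's order holds: the trifluoroacetyl member has the lower barrier at B3LYP-D3(BJ)/def2-SVP and at ωB97M-V/def2-TZVP.

How often such an estimate holds was counted on some computed cases of the class; for further cases it may hold less often.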